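What happens to the bonds when this diazo compound meets this alkyne?

Let us start at the reactant end of the path, with the two molecules as drawn: `COC(=O)[C:5](C)=[N+:1]=[N-:2].C[C:4]#[C:6]c1ncco1>>COC(=O)[C@@:5]1(C)[N:1]=[N:2][C:6](c2ncco2)=[C:4]1C`.

The step drawn here, read from left to right, is a 1,3-dipolar cycloaddition of a diazo compound to an alkyne.

Take the diazo compound `COC(=O)[C:5](C)=[N+:1]=[N-:2]` atom by atom. C5 carries a methyl group and the ester group, and it is joined to N1. N1 is joined in turn to the terminal nitrogen, N2. N1 bears the formal positive charge and N2 the formal negative charge. Now take the alkyne `C[C:4]#[C:6]c1ncco1`. C4 carries a methyl group, C6 carries the oxazole ring, and C4-C6 is the triple bond.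

Next compare the two sides of the arrow. C5 is bonded to C4 on the right, and N2 is bonded to C6, so two new bonds form, C5-C4 and N2-C6, and a ring closes. Count around that ring: C5, N1, N2, C6, C4. It has five atoms. C5 keeps its methyl group and its ester group and bears four single bonds in the drawn ring, so C5-N1 drops to a single bond. C4 and C6 are joined by a double bond in the ring as drawn, and each keeps its own substituent.

Next we walk along the path, reading each point by the atoms that are to bond. Unless something else is named, barriers are counted from the complex of the two partners and given in electronic energy, in the gas phase, at B3LYP-D3(BJ)/def2-SVP. The bond orders are of Wiberg's kind, in the IAO basis and the charges are IAO charges.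

Look at the pair C5 and C4, and at the pair N2 and C6. The point at 4% of the stretch of the path in which the bonds change has an electronic energy at B3LYP-D3(BJ)/def2-SVP in the gas phase of 18.2 kcal/mol above the complex of the two partners, with 2.64 Å for C5-C4 (bond order 0.06), 2.56 Å for N2-C6 (0.06).

Where does the transition state lie? The transition state lies at 34% of the stretch of the path in which the bonds change.

How high does it stand? The calculation gives a barrier of 25.1 kcal/mol at B3LYP-D3(BJ)/def2-SVP in the gas phase, in electronic energy, above the complex of the two partners. Beside it stands a barrier of 25.8 kcal/mol at ωB97M-V/def2-TZVP//B3LYP-D3(BJ)/def2-SVP in the gas phase, in electronic energy, above the complex of the two partners.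

How far have the two forming bonds come there? At the transition state the two forming bonds stand, on average, at 27% of their change in bond order; under 40% counts as early and over 60% as late, so it is early; the per cent of the stretch measures something else, the place on the way.

Stay with C5-C4 and N2-C6. The point at 77% of the stretch of the path in which the bonds change has an electronic energy at B3LYP-D3(BJ)/def2-SVP in the gas phase of 3.5 kcal/mol below the complex of the two partners, with 1.74 Å for C5-C4 (bond order 0.84), 1.79 Å for N2-C6 (0.80). The point at 77% of that stretch is not the path's end: its energy stands 33.2 kcal/mol above the minimum at the product end of the path. The step as drawn has a -36.7 kcal/mol reaction energy at B3LYP-D3(BJ)/def2-SVP in the gas phase, in electronic energy, between the minima at the two ends of the path.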